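Start from the drawing of the (methoxycarbonyl)methyl member: `C[C:3](C)=[N+:1]=[N-:6].COC(=O)C[C:4]#[CH:8]>>COC(=O)C[C:4]1=[CH:8][N:6]=[N:1][C:3]1(C)C`. What sits on the reacting atoms? The diazo carbon C3 carries two methyl groups, and the terminal nitrogen N6 carries no group at all. The alkyne carbon C8 bears a hydrogen, and C4 bears the group you should watch, here a methylene with the ester group on it. Now change that one group. You get `[CH:8]#[C:4]C(OC)OC`, the alkyne of the dimethoxymethyl member, where C4 bears a carbon with two methoxy groups and one hydrogen. The diazo partner `C[C:3](C)=[N+:1]=[N-:6]` stays as it is. Two bonds form, C3-C4 and N6-C8, and a ring of five atoms closes. The change sits on C4, an atom that gains a bond.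

What would you expect from these structures alone? The forecaster reasoned that both groups would pull density from the alkyne by induction. It expected the dimethoxymethyl group to pull harder than the more distant carbonyl of the ester. A poorer alkyne should then give the attacking diazo carbon a slightly smaller barrier. Against that, the two methoxy groups should get in the way of the methyl groups on C3. The forecaster concluded that the two effects would largely offset each other. It judged the two barriers the same up to a residual gap.

Energies are given in electronic energy at ωB97M-V/def2-TZVP//B3LYP-D3(BJ)/def2-SVP in the gas phase and a barrier is counted from the separated molecules, unless something else is named. The blind forecast that the two barriers would come out about the same does not hold: the barrier in electronic energy above the separated molecules at ωB97M-V/def2-TZVP//B3LYP-D3(BJ)/def2-SVP in the gas phase for the dimethoxymethyl member, 10.5 kcal/mol, is lower than that for the (methoxycarbonyl)methyl member, 12.7 kcal/mol. As for the size of the gap, the blind forecast of 0.6 kcal/mol for the gap between the two barriers in electronic energy above the separated molecules at ωB97M-V/def2-TZVP//B3LYP-D3(BJ)/def2-SVP in the gas phase came out 1.6 kcal/mol too small. What does the swap on C4 do to the barrier? The barrier in electronic energy above the separated molecules at ωB97M-V/def2-TZVP//B3LYP-D3(BJ)/def2-SVP in the gas phase of the dimethoxymethyl member lies 2.2 kcal/mol below that of the (methoxycarbonyl)methyl member.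

Now the transition states. By bond order is meant the Wiberg bond order in the IAO basis, by charge the IAO charge, at B3LYP-D3(BJ)/def2-SVP. How far along are they? The transition state is early in both members. Take the dimethoxymethyl member and its two new bonds, C3-C4 and N6-C8. At the transition state of the dimethoxymethyl member, C3-C4 and N6-C8 are about equally far along. Across the pair, the two members are about the same in the mean share of their change in bond order that the two forming bonds have made, the charge on C3, the charge on N6 and the synchronicity, all at the transition state.

What about the two alkyne carbons? On C4 the calculation finds a charge of -0.09 e on C4 at the transition state of the (methoxycarbonyl)methyl member, beside a charge of -0.11 e on C4 at the transition state of the dimethoxymethyl member. On C8 it has a charge of -0.24 e on C8 at the transition state of the (methoxycarbonyl)methyl member, beside a charge of -0.22 e on C8 at the transition state of the dimethoxymethyl member.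

Where does the step end? The reaction energy in electronic energy between the separate, relaxed molecules of the two sides at ωB97M-V/def2-TZVP//B3LYP-D3(BJ)/def2-SVP in the gas phase for the (methoxycarbonyl)methyl member, -61.7 kcal/mol, is higher than that for the dimethoxymethyl member, -63.4 kcal/mol. One last comparison of the barriers: the barrier in electronic energy above the separated molecules at B3LYP-D3(BJ)/def2-SVP in the gas phase for the (methoxycarbonyl)methyl member, 9.2 kcal/mol, is higher than that for the dimethoxymethyl member, 6.8 kcal/mol.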